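`C[C:7](C)(O)[C:8](=O)[OH:4]`

The carbon C7 carries two methyl groups and a hydroxyl group, and it bears no hydrogen; its fourth bond joins it to C8, the carbon of a carboxylic acid group. C8 bears a carbonyl oxygen, drawn unlabelled, and the oxygen O4, and O4 bears the hydrogen H4. The reactant is therefore a hydroxy acid in which the acid group stands on a carbon that also holds the hydroxyl group. The step as drawn is `C[C:7](C)(O)[C:8](=O)[OH:4]>>C[CH:7](C)O.O=[C:8]=[O:4]`. The steps of its class are taken from two public data sets and computed anew: those in which the same pattern of bonds between the same elements forms, breaks and changes in order. One molecule stands on the left of the arrow and two stand on the right, with no other reagent on either side. H4 passes from O4 to C7, and the carbon skeleton is cut between C7 and C8. Two bonds break and one forms. O4-H4 breaks, which leaves O4 bonded to C8 alone. C7-C8 breaks, and C8 departs from the skeleton with both of its oxygens. C7-H4 forms in the same step. C8-O4 rises to a double bond. The two methyl groups and the hydroxyl group stay on C7, and the carbonyl oxygen stays on C8; none of these bonds is among those that change. At the saddle point the reacting atoms C7, C8, O4 and H4 form a ring of four atoms. The products are a secondary alcohol, in which C7 now bears the former H4 beside its two methyl groups and its hydroxyl group, and carbon dioxide, in which C8 bears two oxygens by double bonds. Geometries from B3LYP-D3(BJ)/def2-SVP; on them electronic energies in the gas phase, barriers from the minimum at the reactant end of the path. From B3LYP/def2-SVP to B3LYP-D3(BJ)/def2-SVP this step's barrier goes from 71.1 kcal/mol to 71.2 kcal/mol: by +0.1 kcal/mol. Among the 194 steps of its class computed alike the median move is 0.0 kcal/mol; between -0.4 kcal/mol and +0.4 kcal/mol lie eight of ten: this step lies inside that span. The class's median move, 0.0 kcal/mol, is small: what counts on a next step of this class computed alike is the allowance: the barrier at B3LYP/def2-SVP with the median added came within 0.4 kcal/mol of the barrier at B3LYP-D3(BJ)/def2-SVP in eight of ten or more of these steps. For this step the sum is 71.1 kcal/mol and the barrier at B3LYP-D3(BJ)/def2-SVP 71.2 kcal/mol: 0.1 kcal/mol apart, within the allowance; taken as it is, the barrier at B3LYP/def2-SVP misses that at B3LYP-D3(BJ)/def2-SVP by 0.1 kcal/mol; this step is one of the 194 steps counted.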